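Start at the reactant end of the path, where every bond is as you see it drawn. The reaction as drawn is `CC(=O)C[S:9]C.C[CH2:8][S+:1](C)C>>CC(=O)C[S@@+:9](C)[CH2:8]C.C[S:1]C`. On the left stand two partners. The neutral one is `C[S:9]CC(C)=O`: its sulfur, S9, carries a methyl group and a methylene that links it to a ketone carbonyl. The charged one is `C[CH2:8][S+:1](C)C`: its sulfur, S1, bears the formal positive charge and three carbon groups, two methyl groups and an ethyl group joined through C8.

Now read across the arrow. On the right, `C[CH2:8][S@+:9](C)CC(C)=O` has S9 with the formal positive charge and three carbon groups, and C8 is joined to it. The other product, `C[S:1]C`, has S1 neutral with its two methyl groups. The ethyl group is what moves: it starts on S1 and ends on S9, joined through C8 on both sides. You can count the changes yourself: two bonds are involved, S9-C8 forms and C8-S1 breaks. The methyl groups on S1, the methyl group on S9 and the ketone carbonyl keep their bonds as drawn. The step drawn here, read from left to right, is a bimolecular transfer of an alkyl group from an onium salt to a sulfide.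

Fix two conventions now: unless something else is named, an energy here is an electronic energy at B3LYP-D3(BJ)/ma-def2-SVP (with p functions on hydrogen) in a conductor-like polarizable continuum model of acetonitrile, and a barrier is counted from the complex of the two partners; the geometries were optimised in that medium too. For the atoms, the charges are IAO charges and the bond orders are of Wiberg's kind, in the IAO basis.

You are ready to walk the path. Where does the transition state lie? The transition state lies at 52% of the stretch of the path in which the bonds change. Stand at that point and look at S9-C8 and C8-S1. 52% into the stretch of the path in which the bonds change, the electronic energy at B3LYP-D3(BJ)/ma-def2-SVP (with p functions on hydrogen) in a conductor-like polarizable continuum model of acetonitrile stands at 25.4 kcal/mol above the complex of the two partners; S9-C8 is 2.44 Å long (bond order 0.42), C8-S1 is 2.50 Å long (0.38).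

You have the geometry at the top of the climb. How high is the barrier? The calculation gives a barrier in electronic energy above the complex of the two partners at B3LYP-D3(BJ)/ma-def2-SVP (with p functions on hydrogen) in a conductor-like polarizable continuum model of acetonitrile that comes to 25.4 kcal/mol. Beside it stands a barrier in electronic energy above the complex of the two partners at ωB97M-V/def2-TZVP//B3LYP-D3(BJ)/ma-def2-SVP (with p functions on hydrogen) in a conductor-like polarizable continuum model of acetonitrile that comes to 32.1 kcal/mol. How would you class this transition state? Judged by how far the bond changes have come at the transition state, 52% on average (under 40% early, over 60% late), the transition state is central; the per cent of the stretch says where it lies on the way, which is another measure. Along the path the bonds change in one stage.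

Walk on along the stretch to its closing point. Keep your eye on S9-C8 and C8-S1 there. 100% into the stretch of the path in which the bonds change, the electronic energy at B3LYP-D3(BJ)/ma-def2-SVP (with p functions on hydrogen) in a conductor-like polarizable continuum model of acetonitrile stands at 12.1 kcal/mol above the complex of the two partners; S9-C8 is 1.94 Å long (bond order 0.89), C8-S1 is 2.97 Å long (0.03). The point at 100% of that stretch is not the path's end: its energy stands 7.9 kcal/mol above the minimum at the product end of the path. For the step as a whole you get a 4.2 kcal/mol reaction energy in electronic energy between the minima at the two ends of the path at B3LYP-D3(BJ)/ma-def2-SVP (with p functions on hydrogen) in a conductor-like polarizable continuum model of acetonitrile.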